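Which bonds have to be made and broken, and between which labelled atoms, in `O=[N+]([O-])c1cccc(/[N:8]=[CH:2]/[CH:5]=[N+:6]=[N-:3])c1>>O=[N+]([O-])c1cccc(-[n:8]2[n:3][n:6][cH:5][cH:2]2)c1`? As drawn, from left to right, this step is a ring closure of an alpha-diazoimine to a 1,2,3-triazole. The one new bond on the product side is N8-N3, which closes the ring. No bond is broken as drawn, since every pair of atoms joined in the reactant is still joined in the product. Among those pairs, N8-C2 and C5-N6 drop to single bonds and C2-C5 rises to a double bond. The reactant is an open chain on a benzene ring that carries a nitro group, with the chain attached meta to it through the imine nitrogen N8. N8 is double-bonded to C2, a carbon with one hydrogen. C2 is singly bonded to C5, which also has one hydrogen and carries the diazo group: C5 is double-bonded to N6 and N6 to the terminal N3, with a formal positive charge on N6 and a formal negative charge on N3. The product is a neutral triazole with a five-membered ring of three nitrogens and two carbons. In it, N8 is bonded to the benzene ring, C2 and N3, and N3 stands between N8 and N6.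

The energies are electronic, in the gas phase; by reaction energy is meant the difference between the minima at the two ends of the path; both levels are run on one set of geometries, from B3LYP-D3(BJ)/def2-SVP. This step's reaction energy reads -16.4 kcal/mol at B3LYP-D3(BJ)/def2-SVP and -21.0 kcal/mol at ωB97M-V/def2-TZVP; that is a shift of -4.6 kcal/mol. Over 38 counted steps of this class, the shift has a median of -5.1 kcal/mol, eight of ten from -5.4 kcal/mol to -4.7 kcal/mol; among those counted, this step lies over that span. Given a further step of the class, the estimate of the reaction energy at ωB97M-V/def2-TZVP is the value at B3LYP-D3(BJ)/def2-SVP less 5.1 kcal/mol; 0.4 kcal/mol is the margin, as far as that span reaches from the median; that margin is on the change of level alone. Applied to this step, the rule turns -16.4 kcal/mol into -21.5 kcal/mol (less 5.1 kcal/mol), where ωB97M-V/def2-TZVP gives -21.0 kcal/mol, 0.5 kcal/mol away, outside the margin.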